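The only bond to be made in `c1cc(-c2ccoc2)[c:6]([N:5]=[N+:3]=[N-:7])[n:4]c1>>c1cc(-c2ccoc2)[c:6]2[n:5][n:3][n:7][n:4]2c1` is N4-N7, and none has to be broken outright. The reactant `[N-:7]=[N+:3]=[N:5][c:6]1[n:4]cccc1-c1ccoc1` is built from a six-membered ring with one nitrogen and a furan ring attached to one of its carbons. Within the nitrogen-bearing ring, N4 is bonded to C6, and C6 carries the azide chain, which runs from N5 through N3 to the terminal atom N7. As drawn, N3 bears a formal positive charge and N7 a formal negative charge. The furan ring stands on the ring carbon next to C6, and none of its bonds is among those that change. N4 and N7 are the two ends of a chain of atoms already joined: N4, C6, N5, N3, N7. So the new bond closes a ring. The product `c1cc(-c2ccoc2)c2nnnn2c1` has a five-membered ring of one carbon and four nitrogens, fused to the six-membered ring, and its drawing is neutral at every atom. The step drawn here, read from left to right, is an azide-tetrazole ring closure.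

By bond order is meant the Wiberg bond order in the IAO basis. Two bonds that stay in place change by that measure: the computed bond order of C6-N5 goes up, and that of N3-N7 goes down. How many stages does the path pass through? How high is the barrier to this closure, and where along the path does the transition state lie? What do the length and bond order of N4-N7 look like on the way through?

A common reference comes in here: barriers are counted from the minimum at the reactant end of the path; unless something else is named they are given in electronic energy, in the gas phase, at B3LYP-D3(BJ)/def2-SVP. The shape of the path comes next. The path has a single stage. Now the top of the path: the transition state comes at 43% of the stretch of the path in which the bonds change, and judged by how far the bond changes have come, the transition state is early. How high does that saddle point stand? The calculation gives a barrier in electronic energy above the minimum at the reactant end of the path at B3LYP-D3(BJ)/def2-SVP in the gas phase that comes to 18.4 kcal/mol. Beside it stands a barrier in electronic energy above the minimum at the reactant end of the path at ωB97M-V/def2-TZVP//B3LYP-D3(BJ)/def2-SVP in the gas phase that comes to 18.6 kcal/mol.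

Across the top of the path, the atoms to watch are N4 and N7: 50% into the stretch of the path in which the bonds change, the electronic energy at B3LYP-D3(BJ)/def2-SVP in the gas phase stands at 18.2 kcal/mol above the minimum at the reactant end of the path; N4-N7 is 1.97 Å long (bond order 0.48). Where does the change in N4-N7 reach its midpoint? N4-N7 is half changed at 60% of the stretch of the path in which the bonds change. Again the distance between the same two atoms is the thing to look at: 95% into the stretch of the path in which the bonds change, the electronic energy at B3LYP-D3(BJ)/def2-SVP in the gas phase stands at 2.8 kcal/mol above the minimum at the reactant end of the path; N4-N7 is 1.46 Å long (bond order 1.07). At 95% of that stretch the path is not yet at its end: the energy there lies 5.1 kcal/mol above the minimum at the product end of the path. In the calculation the step has a reaction energy in electronic energy between the minima at the two ends of the path at B3LYP-D3(BJ)/def2-SVP in the gas phase that comes to -2.3 kcal/mol.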